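Bonds to account for in `C[n:9]1[n:3][n:2][c:4](-c2ccc(-c3ccco3)o2)[n:5]1>>C[N-:9][N+:5]#[C:4]c1ccc(-c2ccco2)o1.[N:3]#[N:2]`: C4-N2 and N9-N3 break, and no bond forms between atoms that start apart. One molecule goes in and two come out. The reactant is a neutral tetrazole, a five-membered ring of four nitrogens and one carbon, running N9, N3, N2, C4, N5 and back to N9. N9 carries the methyl group and has N3 and N5 as its ring neighbours. C4, the only ring carbon, sits between N2 and N5 and carries a furan ring, attached through a carbon next to that furan's oxygen. The other carbon next to that oxygen carries a second furan ring, attached the same way. N3, N2 and N5 carry no group. The two breaks cut the ring on either side of the N3 and N2 pair, and that pair leaves as dinitrogen, a neutral molecule with a triple bond between N3 and N2. What stays behind is an open chain, a nitrile imine: C4 now bears a triple bond to N5, N5 a formal positive charge, and N9 a formal negative charge.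

Of this reaction's class 48 reactions are computed by us and summarised on a card (the numbers of one class's reactions, counted together); each is, as drawn, a loss of dinitrogen from a 2-substituted tetrazole to a nitrile imine; all of them start from a 2-methyltetrazole whose position 5 bears a furan-2-yl ring with a group at its own position 5. The setting: electronic energy, ωB97M-V/def2-TZVP//B3LYP-D3(BJ)/def2-SVP, the gas phase; a barrier is measured from the minimum at the reactant end of the path. Half of the card's barriers lie under 51.4 kcal/mol, half over it; the middle eight tenths reach from 50.6 kcal/mol to 52.1 kcal/mol. The card checks itself: one member is left out and estimated by the median of the rest, and so each in turn; the mean miss is 0.5 kcal/mol, and for 100% of the members the estimate comes within two kcal/mol. Made without this reaction, the estimate is 51.4 kcal/mol. The barrier that the calculation finds for this reaction is 51.2 kcal/mol. That lies inside the span of the card's middle eight tenths. The estimate stands 0.2 kcal/mol too high, which is smaller than the 0.5 kcal/mol that the card errs by on the mean. At the saddle point, for C4-N2 the card's middle eight tenths run from 1.80 Å to 1.81 Å, the card's estimate is 1.81 Å, the calculated length 1.81 Å; for N9-N3 the card's middle eight tenths run from 2.07 Å to 2.13 Å, the card's estimate is 2.10 Å, the calculated length 2.09 Å.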